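What actually happens to the atoms in this step: `C[S@:9](=[O:7])[CH2:2][CH2:4]c1ccccn1>>C[S:9][OH:7].c1ccc([CH:4]=[CH2:2])nc1`?

Start at the reacting atoms of the left side. S9 is the sulfur of a sulfoxide: it carries a methyl group, the oxygen O7 and the methylene carbon C2, and the drawing gives it a defined configuration. C2 is bonded to C4, another methylene carbon, and C4 carries H4 and a pyridine ring, attached at the ring carbon beside the nitrogen. As drawn, from left to right, this step is a sulfoxide syn elimination. One molecule stands on the left, `C[S@:9](=[O:7])[CH2:2][CH2:4]c1ccccn1`, and two stand on the right. One of them, `C[S:9][OH:7]`, is methanesulfenic acid: S9 carries the methyl group and O7, and O7 carries the former H4. The other, `[CH2:2]=[CH:4]c1ccccn1`, is a pyridine with a vinyl group at that same ring carbon, with C4 as the inner vinyl carbon and C2 as its methylene end. On the product side H4-O7 is new. H4-C4 is gone, and C2-S9 is gone as well: H4 passes from C4 to O7, and S9 parts from C2. C4-C2 rises to a double bond. The sulfur-oxygen bond, drawn double on the left, is drawn single in the acid, and S9 has no configuration marked there.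

Reaction energies are differences between the separate, relaxed molecules of the two sides; all energies are electronic energies in the gas phase; both levels are run on one set of geometries, from B3LYP-D3(BJ)/def2-SVP. At B3LYP/def2-SVP this step's reaction energy is 4.0 kcal/mol; at B3LYP-D3(BJ)/def2-SVP it is 11.0 kcal/mol, a shift of +7.0 kcal/mol. In this class, with 87 steps counted, the median shift is +7.5 kcal/mol and eight of ten fall between +6.2 kcal/mol and +11.4 kcal/mol; this step is among those counted and lies inside that span. For a further step in this class, add 7.5 kcal/mol to the value at B3LYP/def2-SVP, and the result estimates that step's reaction energy at B3LYP-D3(BJ)/def2-SVP, usually to within 3.9 kcal/mol (how far that span reaches from its median); the margin tells how well the one level can stand in for the other in this class, not how accurate either is. Worked on this step, 4.0 kcal/mol plus 7.5 kcal/mol makes 11.5 kcal/mol; the calculation at B3LYP-D3(BJ)/def2-SVP has 11.0 kcal/mol, a gap of 0.5 kcal/mol, inside the margin.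

How often such an estimate holds was counted on some computed cases of the class; for further cases it may hold less often.

Oxidised sulfur needs a larger basis than def2-SVP. B3LYP-D3(BJ)/def2-SVP puts this step's reaction energy too low: on the same geometries ωB97M-V/def2-TZVP gives +18.7 kcal/mol.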